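On the left of the board we draw `[CH:9]#[N+:3][CH2-:7]`. C9 carries one hydrogen and a triple bond to N3, and N3 carries the methylene end C7, which bears the negative formal charge. Beside it we draw `FC(F)(F)OC[C:5]#[CH:4]`. C4 is the terminal alkyne carbon with its hydrogen, and C5 carries a methylene group bearing the trifluoromethoxy group. On the right stands `FC(F)(F)OC[C:5]1=[CH:4][CH2:7][N:3]=[CH:9]1`, which holds a five-membered ring. We read off two new bonds: C9-C5 forms and C7-C4 forms. The step drawn here, read from left to right, is a 1,3-dipolar cycloaddition of a nitrile ylide to an alkyne.

What can we say from the structures alone? The forecaster expected a low barrier because it judged the ylide high in energy and its frontier orbital gap to an alkyne small. The forecaster reasoned that two new carbon-carbon bonds would replace one alkyne pi bond and the polarized pi system of the ylide. It expected a strongly negative reaction energy because it thought the dipole so unstable.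

Now we fix our terms: energies are given in electronic energy at ωB97M-V/def2-TZVP//B3LYP-D3(BJ)/def2-SVP in the gas phase, unless something else is named, and a barrier is counted from the separated molecules. The calculation finds a 5.2 kcal/mol barrier in electronic energy above the separated molecules at ωB97M-V/def2-TZVP//B3LYP-D3(BJ)/def2-SVP in the gas phase. On the height of the climb, the blind forecast of 7.0 kcal/mol for the barrier in electronic energy above the separated molecules at ωB97M-V/def2-TZVP//B3LYP-D3(BJ)/def2-SVP in the gas phase lies 1.8 kcal/mol over the calculated value and counts as a hit.

Now we walk through the kinds of energy. The zero-point correction brings us to a 6.3 kcal/mol barrier in electronic energy with zero-point energy above the separated molecules at ωB97M-V/def2-TZVP//B3LYP-D3(BJ)/def2-SVP in the gas phase. Then we write down a 5.8 kcal/mol barrier in enthalpy above the separated molecules at ωB97M-V/def2-TZVP//B3LYP-D3(BJ)/def2-SVP in the gas phase. Free energy gives us a 17.6 kcal/mol barrier in free energy (harmonic, 1 atm) above the separated molecules at ωB97M-V/def2-TZVP//B3LYP-D3(BJ)/def2-SVP in the gas phase. Grimme's treatment of low modes gives each vibration an entropy between that of a harmonic oscillator and that of a free rotor, the softer the vibration the closer to the rotor, while zero-point energy and enthalpy stay harmonic. With that treatment we arrive at an 18.2 kcal/mol barrier in free energy (low modes after Grimme, 1 atm) above the separated molecules at ωB97M-V/def2-TZVP//B3LYP-D3(BJ)/def2-SVP in the gas phase. The standard state is the next thing we change. The harmonic treatment now stands at a 15.7 kcal/mol barrier in free energy (harmonic, 1 M) above the separated molecules at ωB97M-V/def2-TZVP//B3LYP-D3(BJ)/def2-SVP in the gas phase. Grimme's treatment stands at a 16.3 kcal/mol barrier in free energy (low modes after Grimme, 1 M) above the separated molecules at ωB97M-V/def2-TZVP//B3LYP-D3(BJ)/def2-SVP in the gas phase.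

As for the level of theory, keeping the structures of the saddle point and of the minima on both sides as B3LYP-D3(BJ)/def2-SVP gave them, the barrier in electronic energy above the separated molecules in the gas phase is 2.9 kcal/mol at B3LYP-D3(BJ)/def2-SVP, 4.2 kcal/mol at M06-2X/6-311+G(d,p), 3.2 kcal/mol at M06-2X/6-31G(d), 2.7 kcal/mol at PBE0-D3(BJ)/def2-TZVP and 5.2 kcal/mol at ωB97M-V/def2-TZVP. Level by level, set against B3LYP-D3(BJ)/def2-SVP, M06-2X/6-311+G(d,p)//B3LYP-D3(BJ)/def2-SVP raises the barrier, counted from the separated molecules, by 1.3 kcal/mol, both in electronic energy in the gas phase. Next, set against B3LYP-D3(BJ)/def2-SVP, M06-2X/6-31G(d)//B3LYP-D3(BJ)/def2-SVP moves the barrier, counted from the separated molecules, by 0.3 kcal/mol, which counts as about the same, both in electronic energy in the gas phase. And set against B3LYP-D3(BJ)/def2-SVP, PBE0-D3(BJ)/def2-TZVP//B3LYP-D3(BJ)/def2-SVP moves the barrier, counted from the separated molecules, by 0.2 kcal/mol, which counts as about the same, both in electronic energy in the gas phase.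

Where does the step lead? The calculation reports a reaction energy of -97.6 kcal/mol in electronic energy between the separate, relaxed molecules of the two sides at ωB97M-V/def2-TZVP//B3LYP-D3(BJ)/def2-SVP in the gas phase. The blind forecast of -70.0 kcal/mol for the reaction energy in electronic energy between the separate, relaxed molecules of the two sides at ωB97M-V/def2-TZVP//B3LYP-D3(BJ)/def2-SVP in the gas phase lies 27.6 kcal/mol over the calculated value. The path's end points give a reaction energy of -93.2 kcal/mol in electronic energy between the minima at the two ends of the path at ωB97M-V/def2-TZVP//B3LYP-D3(BJ)/def2-SVP in the gas phase. Those minima also give a reaction energy of -89.9 kcal/mol in electronic energy between the minima at the two ends of the path at B3LYP-D3(BJ)/def2-SVP in the gas phase.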